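Start with what the forecaster could see, and what not. It saw the two drawn molecules, the list of bonds that change, and the question; of the calculation it saw nothing. You are in the same position for a moment, so look at the structures with me. Partner A is `[CH2:2]=[N+:1]([O-:3])C(C)(C)C`, which bears N1, C2 and O3, and partner B is `[CH:9]#[C:6]C(F)(F)F`, which bears C6 and C9. In partner A the nitrogen N1 carries a tert-butyl group and a formal positive charge, C2 is a methylene end, and O3 carries the formal negative charge. In partner B the carbon C6 carries the trifluoromethyl group, and C9 carries a hydrogen. What has to happen? C2-C6 forms and O3-C9 forms, so a ring closes, and the product is `CC(C)(C)[N:1]1[CH2:2][C:6](C(F)(F)F)=[CH:9][O:3]1`. As drawn, C2-N1 drops to a single bond, and C6-C9 drops to a double bond.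

Now the forecast. The forecaster reasoned that an alkyne must bend on the way to the saddle point and that this should cost energy. It reasoned that the trifluoromethyl group should bring the barrier down, while the tert-butyl group was thought to push it up again. The forecaster assumed that the complex of the two molecules would lie somewhat below the separated ones, and it expected its barrier counted from there. For the geometry the forecaster mistook C2 for the nucleophilic end of its molecule, which in a nitrone is the oxygen, and pictured C6 as the carbon made electrophilic by the trifluoromethyl group (though that is probably C9), so it expected C2-C6 to be the shorter of the two forming bonds. The bond from oxygen should, in the forecaster's view, be the longer one, since oxygen, in fact the more nucleophilic end, was wrongly thought to be the weaker nucleophile. The forecaster argued that the making of two single bonds and a ring should release much energy, so it expected a saddle point on the reactant side.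

What does the optimised saddle point look like? Its reacting atoms form a ring of five atoms, and it has a single imaginary frequency of 362i cm-1. Take the carbon-carbon contact to begin with: the structure shows C2-C6 measuring 2.20 Å at the transition state. The forecast of 2.20 Å for C2-C6 was exactly right, which counts as a hit. For scale, the finished ring has C2-C6 measuring 1.50 Å at the product end of the path. And the contact at oxygen? There you find O3-C9 measuring 2.07 Å at the transition state. On that distance, the forecast of 2.40 Å for O3-C9 was 0.33 Å too long. In the product this bond ends as O3-C9 measuring 1.34 Å at the product end of the path.

Lengths of different kinds of bond are awkward to set side by side, so you want bond orders as well. One convention: by bond order is meant the Wiberg bond order in the IAO basis, by charge the IAO charge, at B3LYP-D3(BJ)/def2-SVP. By that count, the bond order of C2-C6 at the transition state, 0.32, and that of O3-C9, 0.34, are about the same. How far along is each? C2-C6 has covered 31% of the way to its product bond order at the transition state, and O3-C9 has covered 29% of the way to its product bond order. C2-C6 and O3-C9 are about equally far along at the transition state. The motion along the imaginary mode is shared like this: of the stretching of the two forming bonds in the imaginary mode, C2-C6 makes up 61%. For the two multiple bonds the calculation finds a bond order of 1.44 for C2-N1 at the transition state and a bond order of 2.47 for C6-C9. Where on the path does that put the saddle point? The two forming bonds have made 30% of their change in bond order on average. The blind forecast that the transition state would be early holds: the saddle point is early.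

That leaves the energies, and you need a convention again: energies are given in electronic energy at ωB97M-V/def2-TZVP//B3LYP-D3(BJ)/def2-SVP in the gas phase, unless something else is named, and a barrier is counted from the complex of the two partners. What does it cost to shape each molecule for the saddle point? The electronic distortion energy of partner A at B3LYP-D3(BJ)/def2-SVP in the gas phase, 9.8 kcal/mol, and that of partner B, 9.9 kcal/mol, are about the same. Against that cost stands an electronic interaction energy of -19.0 kcal/mol between the two distorted partners at the transition state at B3LYP-D3(BJ)/def2-SVP in the gas phase. The product end of the path lies at a -51.3 kcal/mol reaction energy in electronic energy between the minima at the two ends of the path at ωB97M-V/def2-TZVP//B3LYP-D3(BJ)/def2-SVP in the gas phase. How high is the climb, then? Several functionals on one set of structures give you a feeling for the spread: keeping the structures of the saddle point and of the minima on both sides as B3LYP-D3(BJ)/def2-SVP gave them, the barrier in electronic energy above the complex of the two partners in the gas phase is 10.2 kcal/mol at B3LYP-D3(BJ)/def2-SVP, 11.7 kcal/mol at M06-2X/6-31G(d), 9.6 kcal/mol at PBE0-D3(BJ)/def2-TZVP, 13.9 kcal/mol at ωB97X-D/def2-TZVP and 12.8 kcal/mol at ωB97M-V/def2-TZVP. As for the height, the blind forecast of 16.0 kcal/mol for the barrier in electronic energy above the complex of the two partners at ωB97M-V/def2-TZVP//B3LYP-D3(BJ)/def2-SVP in the gas phase was 3.2 kcal/mol too high.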